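A: How high is the barrier for this amide?

B: Start from the drawing: `c1(Cl)c[c:3]([C:5]([N:4]2[CH2:6]c3cn(nc3[CH2:2]2)Cc2ccc(cc2)NS(=O)(=O)c2ccc(OC)cc2)=[O:1])ccc1`. The moving part is C5-N4: the carbonyl carbon C5 carries the chlorophenyl ring through C3, and N4 sits in a ring fused to the pyrazole, held there by the methylenes C2 and C6.

A: What turns?

B: No bond forms or breaks: this is a turn around the carbon-nitrogen bond in a tertiary amide.

A: What gave the numbers?

B: OrbMol v2 (a neural network potential) produced coordinates and energies.

A: Tell me the forecast first.

B: The forecaster saw only the drawing and the motion, and judged that the tied-back methylenes C2 and C6 crowded the carbonyl and the aryl group little, while N4 donated well into the carbonyl, much as in a pyrrolidine amide. Those methylenes hung on an aromatic ring that the forecaster, probably mistakenly, called electron-poor (this pyrazole is π-rich, though it withdraws inductively), and the fused ring carried some strain, so the forecaster took the donation to be slightly weaker than in a simple dialkyl amide. The chlorophenyl group, though twisted out of the carbonyl plane, seemed to compete a little for conjugation, which left the ground state less double-bond character to lose and lowered the barrier against an aliphatic amide. In the gas phase nothing around the molecule steadied the polar ground state, and that pushed the estimate lower still. The two rotamers differed only in which methylene faced the oxygen, with C2 beside the pyridine-like nitrogen of the pyrazole and C6 beside its carbon-hydrogen side, so the forecaster held them almost equal and leaned towards a very slightly higher end. At the transition state the nitrogen was taken to pyramidalise and conjugation to be lost, which stretched the axis.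

A: What came out?

B: The scale is gas-phase electronic energy, from the starting minimum, save where noted. The calculation found a climb of 14.1 kcal/mol in electronic energy to the saddle point and a free energy barrier of 14.4 kcal/mol at 298 K (low modes treated after Grimme). A single initial conformer stands behind the barrier. The guess for the barrier in electronic energy, 13.5 kcal/mol, ended up 0.6 kcal/mol too low.

A: And the end of the step?

B: The step ends 2.0 kcal/mol below its start in electronic energy. In free energy at 298 K, end minus start is -1.5 kcal/mol. The same profile holds a return barrier of 16.1 kcal/mol in electronic energy. The forecast of 0.1 kcal/mol for the end minus the start in electronic energy lay 2.1 kcal/mol too high.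

A: How do the groups on N4 travel?

B: C6 and C2 trade places: C6 is on the side of O1 in the form it leaves, C2 in the form it reaches. The dihedral angle O1-C5-N4-C2 moves from about 160° in the form it leaves to 64° at the transition state and to about -5° in the form it reaches. The torsion O1-C5-N4-C6 is about 0° in the form it leaves, -62° in the transition state and about -165° in the form it reaches. At the saddle point both groups on N4 lean toward O1, one on each face of the carbonyl plane.

A: What happens along the axis?

B: At the saddle point C5-N4 is 1.43 Å; it is 1.36 Å in the form it leaves and 1.35 Å in the form it reaches. On the axis at the saddle point the forecaster said 1.44 Å, which is 0.01 Å too long. At the saddle point the angle sum at N4 comes to about 335°; it is 357° in the form it leaves and 357° in the form it reaches. At the saddle point C5-O1 comes to 1.21 Å; it is 1.22 Å in the form it leaves and 1.22 Å in the form it reaches. C5-C3 is 1.49 Å in the transition state, against 1.50 Å in the form it leaves and 1.50 Å in the form it reaches. A turn about C5-C3 comes with the motion.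

A: Is that the only route?

B: Just one of the two ways over the top was computed.

A: What stands behind the energies?

B: The potential stands in for ωB97M-V in def2-TZVPD.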